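The ring of atoms in which the bonds change comes straight from the drawing: `C=C/[CH:8]=[N+:2](/C)[O-:9].CO[C:5](C)=[CH2:3]>>C=C[C@@H:8]1[N:2](C)[O:9][CH2:3][C@:5]1(C)OC`. C8, N2 and O9 come from the partner on the left, C5 and C3 from the one on the right, and these five atoms close up. C8 carries the vinyl group and N2 a methyl group. C5 carries a methyl and a methoxy group, and C3 is a bare methylene end. Two new bonds form, C8-C5 and O9-C3. C8-N2 drops to a single bond, and C5-C3 drops to a single bond. As drawn, from left to right, this step is a 1,3-dipolar cycloaddition of a nitrone to an alkene. The transition state in question is the endo one, with methyl as the reference group.

When I plan a reaction I want one number for its barrier, and one saddle point can be quoted in several ways. How high is it from the separated molecules? How high is it from the complex of the two partners? What happens to the figure when the structures stay put and the energy is taken at other levels?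

To keep the books straight, unless the sentence names something else, read every energy as electronic energy at ωB97M-V/def2-TZVP on geometries from B3LYP-D3(BJ)/def2-SVP in the gas phase and every barrier as measured from the separated molecules. On that count the step faces a 26.6 kcal/mol barrier in electronic energy above the separated molecules at ωB97M-V/def2-TZVP//B3LYP-D3(BJ)/def2-SVP in the gas phase. Taken the other way, the climb to the same saddle point comes out as a 30.5 kcal/mol barrier in electronic energy above the complex of the two partners at ωB97M-V/def2-TZVP//B3LYP-D3(BJ)/def2-SVP in the gas phase. How far apart do the two zeros lie at the level that made the geometries? Counted from the complex of the two partners the barrier in electronic energy at B3LYP-D3(BJ)/def2-SVP in the gas phase is 5.6 kcal/mol higher than counted from the separated molecules. One caution: in a basis of this size each partner borrows the other's basis functions once the two are close, which lowers the complex and the transition state by a few kcal/mol against the separated molecules (basis-set superposition).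

Now I leave every structure as it is and change how the energy is taken. With the saddle point and the minima on both sides kept as optimised at B3LYP-D3(BJ)/def2-SVP, the barrier in electronic energy above the separated molecules in the gas phase comes to 21.5 kcal/mol at B3LYP-D3(BJ)/def2-SVP, 31.2 kcal/mol at B3LYP/6-31G(d), 25.1 kcal/mol at M06-2X/6-311+G(d,p) and 26.6 kcal/mol at ωB97M-V/def2-TZVP. Shift by shift, in electronic energy in the gas phase, the change from B3LYP-D3(BJ)/def2-SVP to B3LYP/6-31G(d)//B3LYP-D3(BJ)/def2-SVP raises the barrier, counted from the separated molecules, by 9.7 kcal/mol. Likewise, in electronic energy in the gas phase, the change from B3LYP-D3(BJ)/def2-SVP to M06-2X/6-311+G(d,p)//B3LYP-D3(BJ)/def2-SVP raises the barrier, counted from the separated molecules, by 3.6 kcal/mol.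

Where does the step lead once the ring is closed? The step shows a -9.8 kcal/mol reaction energy in electronic energy between the minima at the two ends of the path at B3LYP-D3(BJ)/def2-SVP in the gas phase. The path carries a -17.3 kcal/mol reaction energy in electronic energy between the minima at the two ends of the path at ωB97M-V/def2-TZVP//B3LYP-D3(BJ)/def2-SVP in the gas phase.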